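Student: How high is the barrier when `CC(C)=NCN(C)N` falls apart into two imine-type fragments, and what does the transition state look like?

Let us begin with what a forecaster had in hand. It saw the drawn structures, the list of bonds that change, and the level and medium at which the answer was wanted. It saw no energy, no length and no bond order. With the reacting atoms labelled, the step is `C[C:5](C)=[N:4][CH2:7][N:1](N)[CH3:6]>>C[CH:5](C)[N:4]=[CH2:7].N[N:1]=[CH2:6]`. Reading the drawing, H6 sits on the methyl carbon C6, C6 is bonded to N1, N1 to the methylene carbon C7, C7 to N4, and N4 is doubly bonded to C5, which carries two methyl groups. N1 also carries an amino group. C5-H6 forms, while C6-H6 breaks and C7-N1 breaks. C6-N1 rises to a double bond, C7-N4 rises to a double bond, and C5-N4 drops to a single bond. The products are `C=NC(C)C` and `C=NN`. The reacting atoms close a ring of six atoms at the transition state.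

Now the reasoning from the structures alone. The forecaster reasoned that a carbon-hydrogen bond and a carbon-nitrogen single bond have to give way in one motion, and that the new double bonds would pay back only toward the end. It thought that the amino group on N1 would push electron density onto N1 and support the developing double bond of the hydrazone fragment, and that this should bring the barrier down. Against this, the forecaster argued that the two methyl groups on C5 would stabilise the double bond there and should resist the shift. For the geometry, the forecaster pictured the hydrogen roughly midway between its two carbons. It expected the bond between C7 and N1 to be stretched but still holding, since it thought the lone pair on N1 would assist the departure. The forecaster judged that bond making and bond breaking would be about equally advanced, and it concluded that the transition state would be central.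

Let us go through the computed results in the same sequence, starting with the hydrogen. The optimised saddle point has C5-H6 measuring 1.49 Å at the transition state, against C5-H6 measuring 1.11 Å at the product end of the path. The blind forecast of 1.40 Å for C5-H6 at the transition state was 0.09 Å too short, which counts as a hit. On the side that the hydrogen leaves, C6-H6 at the transition state, 1.29 Å, is shorter than C5-H6, 1.49 Å.

Next comes the bond that holds the two fragments to each other. In the calculation it starts with C7-N1 measuring 1.45 Å at the reactant end of the path and reaches C7-N1 measuring 2.19 Å at the transition state. On this distance, the forecast of 1.95 Å for C7-N1 was 0.24 Å too short.

To ask how far each bond has come, we need a convention: the charges are IAO charges and the bond orders are of Wiberg's kind, in the IAO basis, at B3LYP-D3(BJ)/def2-SVP. By that count, C5-H6 has made 38% of its change in bond order at the transition state, and C6-H6 has made 40% of its change in bond order. For the fragmenting bond, C7-N1 has made 64% of its change in bond order. Over all of them, on average the three forming and breaking bonds stand at 47% of their change in bond order. As for the place of the saddle point along the path, the blind forecast that the transition state would be central holds: the transition state is central.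

That leaves your question about the height. A word on conventions: the level is ωB97M-V/def2-TZVP//B3LYP-D3(BJ)/def2-SVP in the gas phase and the energies are given in electronic energy, unless something else is named; a barrier is counted from the minimum at the reactant end of the path. The fragmentation carries a reaction energy of 16.9 kcal/mol in electronic energy between the minima at the two ends of the path at ωB97M-V/def2-TZVP//B3LYP-D3(BJ)/def2-SVP in the gas phase. The climb itself comes out as a 60.2 kcal/mol barrier in electronic energy above the minimum at the reactant end of the path at ωB97M-V/def2-TZVP//B3LYP-D3(BJ)/def2-SVP in the gas phase. The blind forecast of 37.0 kcal/mol for the barrier in electronic energy above the minimum at the reactant end of the path at ωB97M-V/def2-TZVP//B3LYP-D3(BJ)/def2-SVP in the gas phase was 23.2 kcal/mol too low.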